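`[BH3-:4][NH3+:1].Fc1c(F)c(F)c([C:2](C(F)(F)F)=[O:9])c(F)c1F`

Two ketones meet the same partner, `[BH3-:4][NH3+:1]`. In each ketone the carbonyl carbon C2 is double-bonded to O9 and carries a trifluoromethyl group. The other group on C2 is the one that varies: pentafluorophenyl in `[O:9]=[C:2](c1c(F)c(F)c(F)c(F)c1F)C(F)(F)F` and 4-(trifluoromethyl)phenyl in `[O:9]=[C:2](c1ccc(C(F)(F)F)cc1)C(F)(F)F`. The varied group stands directly on an atom that gains a bond. H4-C2 and H1-O9 form, B4-H4 and H1-N1 break, and C2-O9 drops to a single bond.

What should this change do to the barrier? The forecaster reasoned that the five fluorines of the pentafluorophenyl ring would draw electrons from C2 more strongly than the single para trifluoromethyl group of the other ring. It reasoned that a more electron-deficient C2 would accept hydride better and that this would lower the barrier. It argued that the two ortho fluorines would twist the pentafluorophenyl ring out of the carbonyl plane, so that this ketone would start with less conjugation to lose. The forecaster expected the para-substituted ring to stay conjugated and to give that up on the way to the transition state at a cost in energy. The forecaster thought that repulsion from the ortho fluorines might eat into this advantage. The forecaster concluded that the pentafluorophenyl member would have the lower barrier.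

What follows is electronic energy at ωB97M-V/def2-TZVP on geometries from B3LYP-D3(BJ)/def2-SVP in the gas phase wherever nothing else is named, with each barrier counted from the separated molecules. The blind forecast that the pentafluorophenyl member would have the lower barrier holds: the barrier in electronic energy above the separated molecules at ωB97M-V/def2-TZVP//B3LYP-D3(BJ)/def2-SVP in the gas phase for the 4-(trifluoromethyl)phenyl member, 1.1 kcal/mol, is higher than that for the pentafluorophenyl member, -1.2 kcal/mol. Concerning the margin, the blind forecast of 1.5 kcal/mol for the gap by which the pentafluorophenyl member would lie below the other, both barriers taken in electronic energy above the separated molecules at ωB97M-V/def2-TZVP//B3LYP-D3(BJ)/def2-SVP in the gas phase, came out 0.8 kcal/mol too small, which counts as a hit. In the calculation, the barrier in electronic energy above the separated molecules at ωB97M-V/def2-TZVP//B3LYP-D3(BJ)/def2-SVP in the gas phase of the pentafluorophenyl member lies 2.3 kcal/mol below that of the 4-(trifluoromethyl)phenyl member.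

What do the two transition states look like, bond by bond? By bond order is meant the Wiberg bond order in the IAO basis, by charge the IAO charge, at B3LYP-D3(BJ)/def2-SVP. The varied group stands on C2.

How far has H4-C2 come, the new bond to that atom? H4-C2 is further along than H1-N1 at the transition state of the pentafluorophenyl member. At the transition state of the 4-(trifluoromethyl)phenyl member, H4-C2 is further along than H1-N1, and at the transition state of the 4-(trifluoromethyl)phenyl member, H1-O9 is less advanced than H4-C2.

Then there is B4-H4, the bond that breaks to free H4. B4-H4 is further along than H1-O9 at the transition state of the pentafluorophenyl member, and at the transition state of the pentafluorophenyl member, H1-N1 is less advanced than B4-H4. At the transition state of the 4-(trifluoromethyl)phenyl member, H1-O9 is less advanced than B4-H4, and at the transition state of the 4-(trifluoromethyl)phenyl member, B4-H4 is further along than H1-N1.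

That leaves the pair around H1: H1-N1, which breaks, and H1-O9, which forms. At the transition state of the 4-(trifluoromethyl)phenyl member, H1-O9 and H1-N1 are about equally far along.

Where on the path does this point lie? The transition state is early in both members. Each bond's length and each reacting atom's charge come next. The two members are about the same in the H1-O9 distance, the H4-C2 distance, the H1-N1 distance, the B4-H4 distance, the charge on H1, the charge on N1, the charge on B4, the charge on H4, the charge on C2 and the charge on O9, all at the transition state.

Where does the step end? The reaction energy in electronic energy between the separate, relaxed molecules of the two sides at ωB97M-V/def2-TZVP//B3LYP-D3(BJ)/def2-SVP in the gas phase for the pentafluorophenyl member, -33.9 kcal/mol, is lower than that for the 4-(trifluoromethyl)phenyl member, -28.2 kcal/mol.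

How far does the effect on the barrier hang on the method? The barrier in electronic energy above the separated molecules at B3LYP-D3(BJ)/def2-SVP in the gas phase for the pentafluorophenyl member, -7.4 kcal/mol, is lower than that for the 4-(trifluoromethyl)phenyl member, -4.7 kcal/mol.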